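`[N-:7]=[N+:4]=[O:3].CC(C)C[CH:2]=[CH2:6]>>CC(C)C[C@@H:2]1[N:7]=[N:4][O:3][CH2:6]1`

`[N-:7]=[N+:4]=[O:3].CC(C)(C)[CH:2]=[CH2:6]>>CC(C)(C)[C@H:2]1[N:7]=[N:4][O:3][CH2:6]1`

One class holds both reactions shown: taken from left to right as drawn, either one is a 1,3-dipolar cycloaddition of nitrous oxide to an alkene.

Both members start from nitrous oxide, a chain of N7, N4 and O3 with a negative charge drawn on N7 and a positive one on N4, and from an alkene whose double bond runs between C2 and the terminal methylene C6. On the right-hand side of each stands one neutral five-membered ring, running O3, N4, N7, C2, C6 and back to O3. The ring has two new bonds: O3-C6 forms and N7-C2 forms. In the same drawing, O3-N4 drops to a single bond and C6-C2 drops to a single bond. The changed group sits on C2, an atom whose bonds change, on both sides of the arrow. In the isobutyl member it joins C2 through a methylene carbon, and the branch lies on the next carbon out. In the tert-butyl member it joins C2 through a carbon that carries three methyl groups.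

The four reaction energies are electronic energies, computed for the gas phase; for both members the reaction energy is taken between the separate, relaxed molecules of the two sides, right-hand side less left-hand side; lower means further towards the negative; at 1.0 kcal/mol or less apart, two reaction energies are too close to call; the same structures, those optimised at B3LYP-D3(BJ)/def2-SVP, are used at both levels. At B3LYP-D3(BJ)/def2-SVP, -7.7 kcal/mol is computed as the reaction energy of the isobutyl member, -9.3 kcal/mol as that of the tert-butyl member; the two differ by 1.6 kcal/mol, with the tert-butyl member the lower. At ωB97M-V/def2-TZVP the reaction energy of the isobutyl member is -12.0 kcal/mol and that of the tert-butyl member -13.3 kcal/mol; the two differ by 1.3 kcal/mol, with the tert-butyl member the lower. Subtracting the isobutyl member's reaction energy from the tert-butyl member's gives the energy of a formal exchange: the tert-butyl member's reaction forwards, the isobutyl member's backwards. Putting ωB97M-V/def2-TZVP in place of B3LYP-D3(BJ)/def2-SVP shifts the isobutyl member's reaction energy by -4.3 kcal/mol and the tert-butyl member's by -4.0 kcal/mol; the difference between the two changes by 0.3 kcal/mol, from -1.6 kcal/mol to -1.3 kcal/mol. For this class the count runs over 245 pairs, which draw on 216 reactions: a pair's difference changes by a median of 0.6 kcal/mol, against 4.7 kcal/mol for a reaction energy alone, both as sizes; in eight pairs out of ten the change is 1.0 kcal/mol or less; 179 pairs can be ranked at B3LYP-D3(BJ)/def2-SVP, and at ωB97M-V/def2-TZVP the ranking is unchanged in 163, reversed in none and lost, as too close, in 16; this pair was itself counted for the class. If a pair is a new one of this class, take the difference at ωB97M-V/def2-TZVP to be its value at B3LYP-D3(BJ)/def2-SVP: within 1.0 kcal/mol of that value eight times out of ten; in 163 of the 179 ranked pairs the lower member stays the same; a difference changes by 0.6 kcal/mol in the median, a reaction energy on its own shifts by 4.7 kcal/mol: at least twice as much; the accuracy of either level is not what these counts test. This pair: a change of 0.3 kcal/mol in the difference, within the 1.0 kcal/mol that covers eight pairs in ten; the ranking is the same both times: the tert-butyl member lies lower at B3LYP-D3(BJ)/def2-SVP and at ωB97M-V/def2-TZVP.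

How often such an estimate holds was counted on some computed cases of the class; for further cases it may hold less often.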